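On seeing `C[C:2](=O)[NH:7][C:8](C)(C)[O:6]O`, the forecaster thought of an acetyl group that would leave nitrogen and settle on the inner peroxide oxygen. What can be read off the drawing alone? C2 is the carbonyl carbon, bonded to N7. N7 is bonded to C8, and C8 carries two methyl groups and O6. The products are `C[C:8](C)=[NH:7]` and `C[C:2](=O)[O:6]O`. To get there, C2-O6 forms, N7-C2 breaks and C8-O6 breaks. The reacting atoms C2, N7, C8 and O6 close a ring of four atoms at the transition state.

How high would the climb be? The forecaster reasoned that a ring this small should be costly to reach. It reasoned that the amide carbonyl carbon would be a poor target for attack, so that the approach of O6 should cost delocalisation energy as well. The forecaster judged the peroxide oxygen to be only a weak nucleophile. It expected the two methyl groups on C8 to help mainly by supporting the developing imine carbon. With no proton shuttle at hand, the forecaster expected a tight four-centre process with a high barrier.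

What of the geometry? The forecaster argued that a small ring should keep the forming and breaking bonds fairly short. It expected C2-O6 to be partly made and N7-C2 to be stretched from its amide length. The forecaster thought that bond making and bond breaking would both be about midway, so the transition state should be central.

Now the calculation, one question after the other. What does the sceptic need to know about the new bond? Its length at the saddle point and the length it is heading for. The optimised structures have C2-O6 at 1.71 Å at the transition state, against C2-O6 at 1.35 Å at the product end of the path. On that distance: the blind forecast of 1.90 Å for C2-O6 at the transition state is 0.19 Å longer than the calculated value.

Where does the amide bond start, and how far has it stretched? The path begins with N7-C2 at 1.38 Å at the reactant end of the path and reaches N7-C2 at 1.60 Å at the transition state. The forecast of 1.70 Å for N7-C2 is 0.10 Å longer than the calculated value and counts as a hit.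

The third bond of the ring was given no length beforehand. Computed, it goes from C8-O6 at 1.44 Å at the reactant end of the path to C8-O6 at 2.18 Å at the transition state.

Lengths of different kinds of bond are awkward to set side by side. A common measure is needed: by bond order is meant the Wiberg bond order in the IAO basis, by charge the IAO charge, at B3LYP-D3(BJ)/def2-SVP. On that measure C2-O6 has made 52% of its change in bond order at the transition state, and N7-C2 has made 37% of its change in bond order. For the bond to the tertiary carbon, C8-O6 has made 77% of its change in bond order. The fourth edge of the ring shows a C8-N7 bond order of 1.41. Over the set, the three forming and breaking bonds have made 55% of their change in bond order on average. As to where the saddle point lies on the path, the blind forecast that the transition state would be central holds: this is a central transition state.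

What remains is the height, and a height means nothing until its convention is fixed. Here energies are given in electronic energy at ωB97M-V/def2-TZVP//B3LYP-D3(BJ)/def2-SVP in the gas phase, unless something else is named, and a barrier is counted from the minimum at the reactant end of the path. The two ends of the path are separated by a reaction energy of 7.6 kcal/mol in electronic energy between the minima at the two ends of the path at ωB97M-V/def2-TZVP//B3LYP-D3(BJ)/def2-SVP in the gas phase. Between them the calculation places a barrier of 50.5 kcal/mol in electronic energy above the minimum at the reactant end of the path at ωB97M-V/def2-TZVP//B3LYP-D3(BJ)/def2-SVP in the gas phase. For this quantity, the blind forecast of 39.0 kcal/mol for the barrier in electronic energy above the minimum at the reactant end of the path at ωB97M-V/def2-TZVP//B3LYP-D3(BJ)/def2-SVP in the gas phase lies 11.5 kcal/mol under the calculated value.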